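On the left of `COc1ccccc1[CH2:8][CH2:9][O:4][C:6](SC)=[S:7]>>COc1ccccc1[CH:8]=[CH2:9].CS[C:6](=[O:4])[SH:7]`, C8 carries an ortho-methoxyphenyl group and C6 a methylthio group.

As drawn, from left to right, this step is a Chugaev elimination.

What is the molecule on the left? It is a xanthate ester. A chain of two carbons, C8 and C9, links the aryl group to O4, and O4 is bonded to C6. C6 is the thiocarbonyl carbon, and S7 is its doubly bonded sulfur. H8 is one of the two hydrogens on C8, the carbon attached to the aryl group. C9, the carbon next to it, holds O4.

What stands on the right? There are two molecules. One is an ortho-methoxystyrene, whose vinyl group is made up of C8 and C9. The other is a small molecule built on C6, in which O4 is now a carbonyl oxygen and S7 is a thiol sulfur carrying the former H8.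

Which bonds are new, and which are gone? One bond forms: H8-S7, which gives the sulfur its hydrogen. Two bonds break: H8-C8 and C9-O4. The second of these is the link that held the two halves of the reactant in one molecule.

Which bonds between heavy atoms change from single to double, or the reverse? C8-C9 rises to a double bond, directly on the aryl group. O4-C6 rises to a double bond as well. C6-S7 drops to a single bond.

How are the reacting atoms arranged at the transition state? H8, C8, C9, O4, C6 and S7 form a ring of six atoms.

In this class one molecule becomes two; geometries, harmonic frequencies and energies are all computed at B3LYP-D3(BJ)/def2-SVP in the gas phase; both reaction energies are differences between the separate, relaxed molecules of the two sides, product side less reactant side; each species counts as an ideal gas at 1 atm, 298.15 K.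

This step has an electronic reaction energy of 15.2 kcal/mol; in free energy it stands at -3.6 kcal/mol: a correction of -18.8 kcal/mol.

One molecule ends as two, so vibration has turned into free motion: the entropy term alone comes to -14.5 kcal/mol; the remaining -4.3 kcal/mol of the correction comes from zero-point energy and thermal enthalpy.

Whatever the class, over 8,144 computed steps in which one molecule becomes two, the largest with 24 non-hydrogen atoms, the median correction is -15.1 kcal/mol, four in five from -17.1 kcal/mol to -13.3 kcal/mol; so a step of no known class is estimated by its electronic reaction energy less 15.1 kcal/mol, with 2.0 kcal/mol as the margin. The margin is too narrow for some kinds of splitting, though, which take off about 18 kcal/mol.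

Narrowed to this class (152 counted steps) the median correction is -18.1 kcal/mol and four in five fall between -19.3 kcal/mol and -17.2 kcal/mol; the step told here stands inside that range.

To estimate the reaction energy in free energy of a further step of this class, take 18.1 kcal/mol off its electronic reaction energy and allow 1.2 kcal/mol, as far as that range reaches from the median; it is the correction's spread that the margin measures: how accurate the reaction energy is at this level is another matter.

On this step the coarser rule gives 0.1 kcal/mol against -3.6 kcal/mol computed: 3.7 kcal/mol apart, outside the coarser rule's margin of 2.0 kcal/mol.

The class's rule on this step: 15.2 kcal/mol less 18.1 kcal/mol gives -2.9 kcal/mol, 0.7 kcal/mol from the computed -3.6 kcal/mol, inside the class's margin of 1.2 kcal/mol; on this step the class's rule is the closer of the two.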